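`C/[C:2](N)=[C:1](/C)[NH:8][CH2:6]O`

Student: If I quote a barrier for this hydrogen shift, how far does the number depend on the level at which it is evaluated?

Tutor: Start with the bonds. C6-H6 breaks and C2-H6 forms, both in the same step. The whole change is `C/[C:2](N)=[C:1](/C)[NH:8][CH2:6]O>>C[C@@H:2](N)/[C:1](C)=[NH+:8]/[CH-:6]O`. In the reactant `C/[C:2](N)=[C:1](/C)[NH:8][CH2:6]O`, H6 sits on C6, the carbon that also carries the hydroxyl group and is bonded to N8. N8 is bonded to C1, and C1 is drawn with a double bond to C2, the carbon that bears the amino group and a methyl group. H6 therefore leaves a carbon on one side of N8 and arrives at the remote end of the alkene on the other side.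

Now read the product, `C[C@@H:2](N)/[C:1](C)=[NH+:8]/[CH-:6]O`. C2 has four substituents and has become a stereocentre. C1-C2 drops to a single bond. N8-C1 rises to a double bond. As drawn, N8 carries a formal positive charge and C6, now short of H6, a formal negative charge. A neutral, uncharged drawing has turned into one with separated formal charges.

Two things are open from the structures alone. How high is the saddle point above the reactant minimum? And how does that height differ when other levels are applied to the same stationary points? One convention comes before any energy: what follows is electronic energy at B3LYP-D3(BJ)/def2-SVP in the gas phase wherever nothing else is named, with each barrier counted from the minimum at the reactant end of the path. The saddle point and the minima on both sides were optimised at that level; every other level is a single point on those structures.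

At the geometry's own level the shift of H6 has a 72.5 kcal/mol barrier in electronic energy above the minimum at the reactant end of the path at B3LYP-D3(BJ)/def2-SVP in the gas phase. The product minimum lies at a reaction energy in electronic energy between the minima at the two ends of the path at B3LYP-D3(BJ)/def2-SVP in the gas phase that comes to 33.7 kcal/mol.

Take next the level with the same name minus the dispersion term. Here the calculation gives a 73.8 kcal/mol barrier in electronic energy above the minimum at the reactant end of the path at B3LYP/def2-SVP//B3LYP-D3(BJ)/def2-SVP in the gas phase. As a difference, set against B3LYP-D3(BJ)/def2-SVP, B3LYP/def2-SVP//B3LYP-D3(BJ)/def2-SVP raises the barrier, counted from the minimum at the reactant end of the path, by 1.2 kcal/mol, both in electronic energy in the gas phase. For the two minima it yields a reaction energy in electronic energy between the minima at the two ends of the path at B3LYP/def2-SVP//B3LYP-D3(BJ)/def2-SVP in the gas phase that comes to 33.6 kcal/mol.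

Then come the two levels with the other basis set. One of them assigns the step a 78.5 kcal/mol barrier in electronic energy above the minimum at the reactant end of the path at M06-2X/def2-TZVP//B3LYP-D3(BJ)/def2-SVP in the gas phase. In terms of the difference, set against B3LYP-D3(BJ)/def2-SVP, M06-2X/def2-TZVP//B3LYP-D3(BJ)/def2-SVP raises the barrier, counted from the minimum at the reactant end of the path, by 5.9 kcal/mol, both in electronic energy in the gas phase. Its value for the ends of the path is a reaction energy in electronic energy between the minima at the two ends of the path at M06-2X/def2-TZVP//B3LYP-D3(BJ)/def2-SVP in the gas phase that comes to 37.4 kcal/mol.

What remains is the fourth level, for which the step has a 77.2 kcal/mol barrier in electronic energy above the minimum at the reactant end of the path at ωB97M-V/def2-TZVP//B3LYP-D3(BJ)/def2-SVP in the gas phase. Between reactant and product it finds a reaction energy in electronic energy between the minima at the two ends of the path at ωB97M-V/def2-TZVP//B3LYP-D3(BJ)/def2-SVP in the gas phase that comes to 38.4 kcal/mol. For the barrier, set against B3LYP-D3(BJ)/def2-SVP, ωB97M-V/def2-TZVP//B3LYP-D3(BJ)/def2-SVP raises the barrier, counted from the minimum at the reactant end of the path, by 4.7 kcal/mol, both in electronic energy in the gas phase.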